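`COc1ccc([CH:7]=[N+:6]=[N-:4])cc1.FC(F)(F)[C:3]#[CH:5]>>COc1ccc([C@@H:7]2[N:6]=[N:4][C:3](C(F)(F)F)=[CH:5]2)cc1`

`c1ccc([CH:7]=[N+:6]=[N-:4])cc1.FC(F)(F)[C:3]#[CH:5]>>FC(F)(F)[C:3]1=[CH:5][C@@H:7](c2ccccc2)[N:6]=[N:4]1`

One class holds both reactions shown: taken from left to right as drawn, either one is a 1,3-dipolar cycloaddition of a diazo compound to an alkyne.

Both reactions share their alkyne partner, `[CH:5]#[C:3]C(F)(F)F`, in which C3 carries the trifluoromethyl group, C5 carries a hydrogen atom, and C5-C3 is a triple bond. The left-hand side of the 4-methoxyphenyl member pairs this alkyne with `COc1ccc([CH:7]=[N+:6]=[N-:4])cc1`; that of the phenyl member pairs it with `[N-:4]=[N+:6]=[CH:7]c1ccccc1`. In each diazo compound C7 is double-bonded to N6, N6 carries a formal positive charge, and N4 carries a formal negative charge. The right-hand side of each reaction is a single molecule with a five-membered ring, made up of C7, N6, N4, C3 and C5. In both reactions two bonds form, C7-C5 and N4-C3. C7-N6 drops to a single bond, C5-C3 is drawn as a double bond on the right-hand side, and the formal charges on N6 and N4 are gone. The one group that differs is the group on C7: 4-methoxyphenyl in the 4-methoxyphenyl member, phenyl in the phenyl member. On both sides of each reaction this group sits directly on C7, an atom whose bonds change. The methoxy group of the 4-methoxyphenyl member stands further off, on the ring carbon opposite the one bonded to C7; the phenyl member has a hydrogen atom at that position.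

Structures are not part of the comparison: reactants and products are those optimised at B3LYP-D3(BJ)/def2-SVP for both levels; lower means further towards the negative; at 1.0 kcal/mol or less apart, two reaction energies are too close to call; a reaction energy is, for both members, the difference between the separate, relaxed molecules of the two sides, left-hand side subtracted from right-hand side; the four reaction energies are electronic energies, computed for the gas phase.

The reaction energies at B3LYP-D3(BJ)/def2-SVP are -54.1 kcal/mol (the 4-methoxyphenyl member) and -53.0 kcal/mol (the phenyl member); the 4-methoxyphenyl member's reaction energy is the lower of the two, by 1.1 kcal/mol.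

For the reaction energy at ωB97M-V/def2-TZVP the calculation returns -58.4 kcal/mol for the 4-methoxyphenyl member and -57.3 kcal/mol for the phenyl member; the two differ by 1.1 kcal/mol, with the 4-methoxyphenyl member the lower.

The phenyl member's reaction energy less the 4-methoxyphenyl member's equals the energy of an exchange on paper, in which the phenyl member's reaction runs forwards and the 4-methoxyphenyl member's backwards.

As the level changes, the 4-methoxyphenyl member's reaction energy shifts by -4.3 kcal/mol, the phenyl member's by -4.3 kcal/mol: the difference stays at +1.1 kcal/mol, the same to the tenth.

Within the class (329 counted pairs from 315 reactions), this change of level shifts a reaction energy by 2.5 kcal/mol and the difference within a pair by 0.5 kcal/mol, median sizes; in eight pairs out of ten the difference changes by at most 1.6 kcal/mol; of 261 pairs with a lower member at B3LYP-D3(BJ)/def2-SVP, that member is still the lower at ωB97M-V/def2-TZVP in 236, the other one in 6, and the call is too close in 19; this pair is part of that count.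

For a pair of the class that was not counted, take the difference at ωB97M-V/def2-TZVP to be its value at B3LYP-D3(BJ)/def2-SVP: within 1.6 kcal/mol of that value eight times out of ten; the lower member stays the lower in 236 of 261 pairs that can be ranked; for a single reaction energy the median shift is 2.5 kcal/mol, two times the difference's 0.5 kcal/mol or more; agreement between the two settings is counted; the accuracy of either level is a separate matter.

The rule holds exactly here: the difference is the same to the tenth at both settings; the 4-methoxyphenyl member stays the lower member, at B3LYP-D3(BJ)/def2-SVP and at ωB97M-V/def2-TZVP.

How often such an estimate holds was counted on some computed cases of the class; for further cases it may hold less often.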